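`N#CC[N:3]=[N+:9]=[N-:6].CCC[CH:7]=[CH2:5]`

Five atoms make up the ring in which the bonds change at the saddle point: N3, N9 and N6 of the azide, C5 and C7 of the alkene. The azide is `N#CC[N:3]=[N+:9]=[N-:6]`, with a cyanomethyl group on N3 and the formal negative charge on the terminal N6. The alkene is `CCC[CH:7]=[CH2:5]`, with a methylene end C5 and a propyl group on C7.

Which atoms join? In the product `CCC[C@@H:7]1[N:6]=[N:9][N:3](CC#N)[CH2:5]1` the nitrogen N3 is bonded to the methylene carbon, and N6 to the carbon that bears the propyl group. N3-C5 forms and N6-C7 forms. The alkene bond C5-C7 drops to a single bond, and so does N3-N9. The formal charges on N9 and N6 are gone in the product as drawn.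

Where were the structures found? The saddle point and the minima on both sides were optimised at B3LYP-D3(BJ)/def2-SVP, and each other level enters as a single point on those structures.

How high is the barrier, and how does the number differ from one level to the next? A convention comes ahead of the energies: the level is B3LYP-D3(BJ)/def2-SVP in the gas phase and the energies are given in electronic energy, unless something else is named; a barrier is counted from the separated molecules.

For the climb from azide and alkene to the saddle point, with the saddle point and the minima on both sides kept as optimised at B3LYP-D3(BJ)/def2-SVP, the barrier in electronic energy above the separated molecules in the gas phase comes to 11.7 kcal/mol at B3LYP-D3(BJ)/def2-SVP, 16.7 kcal/mol at M06-2X/6-311+G(d,p) and 16.8 kcal/mol at ωB97X-D/6-311+G(d,p).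

What does the whole step release or cost? At the geometry's own level the calculation finds a -32.9 kcal/mol reaction energy in electronic energy between the separate, relaxed molecules of the two sides at B3LYP-D3(BJ)/def2-SVP in the gas phase. Next stands a -36.2 kcal/mol reaction energy in electronic energy between the separate, relaxed molecules of the two sides at M06-2X/6-311+G(d,p)//B3LYP-D3(BJ)/def2-SVP in the gas phase. The third value is a -36.3 kcal/mol reaction energy in electronic energy between the separate, relaxed molecules of the two sides at ωB97X-D/6-311+G(d,p)//B3LYP-D3(BJ)/def2-SVP in the gas phase.

How large are the shifts of the barrier against the geometry's own level? In electronic energy in the gas phase, the change from B3LYP-D3(BJ)/def2-SVP to M06-2X/6-311+G(d,p)//B3LYP-D3(BJ)/def2-SVP raises the barrier, counted from the separated molecules, by 4.9 kcal/mol. For the remaining level, in electronic energy in the gas phase, the change from B3LYP-D3(BJ)/def2-SVP to ωB97X-D/6-311+G(d,p)//B3LYP-D3(BJ)/def2-SVP raises the barrier, counted from the separated molecules, by 5.1 kcal/mol.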